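`C[C:3](C)=[CH:5]N.N=[C:6]=[O:7]`

Two methyl groups sit on C3, and an amino group and one hydrogen sit on C5, the other end of the carbon-carbon double bond; in the second reactant, C6 stands between O7 and a nitrogen that bears one hydrogen. The reaction as drawn is `C[C:3](C)=[CH:5]N.N=[C:6]=[O:7]>>[H]/N=[C:6]1/[O:7][C:3](C)(C)[C@H:5]1N`. Two bonds form in it, C5-C6 and C3-O7. C3-C5 drops to a single bond, and C6-O7 drops to a single bond. The carbon with the amino group thus ends up bonded to C6, and the carbon with the two methyl groups ends up bonded to O7. The drawn product therefore holds a ring of four atoms, C3, C5, C6 and O7, with the nitrogen still doubly bound to C6 outside the ring. The amino group stays on C5, and C3 keeps both methyl groups. At the saddle point of this step, the reacting atoms form a ring of four atoms. The saddle point and the minima on both sides were optimised at B3LYP-D3(BJ)/def2-SVP, and each other level named here is a single point on those geometries. How high does the saddle point stand above the separated molecules? How far does that number differ from level to level? Unless something else is named, an energy here is an electronic energy at B3LYP-D3(BJ)/def2-SVP in the gas phase, and a barrier is counted from the separated molecules. What does the dispersion term do to the barrier? At B3LYP-D3(BJ)/def2-SVP, in electronic energy, the D3(BJ) dispersion term lowers the barrier, counted from the separated molecules, by 5.7 kcal/mol. Two further levels differ from the geometry's own in both functional and basis set. For the first of these, set against B3LYP-D3(BJ)/def2-SVP, M06-2X/def2-TZVP//B3LYP-D3(BJ)/def2-SVP raises the barrier, counted from the separated molecules, by 4.5 kcal/mol, both in electronic energy in the gas phase. For the second, set against B3LYP-D3(BJ)/def2-SVP, ωB97M-V/def2-TZVP//B3LYP-D3(BJ)/def2-SVP raises the barrier, counted from the separated molecules, by 1.9 kcal/mol, both in electronic energy in the gas phase. Turning to the barriers themselves, on the geometries optimised at B3LYP-D3(BJ)/def2-SVP, the saddle point's and those of the minima on both sides, the barrier in electronic energy above the separated molecules in the gas phase comes to 45.2 kcal/mol at B3LYP-D3(BJ)/def2-SVP, 50.9 kcal/mol at B3LYP/def2-SVP, 49.7 kcal/mol at M06-2X/def2-TZVP and 47.2 kcal/mol at ωB97M-V/def2-TZVP.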